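Let us put the reactant on the board and read it before we do anything else: `C[Si](C)(C)[C@@:6]1(C)[CH:9]=[CH:3][C:7]1=O`. We see a ketone carbonyl built into a ring. The ring drawn here has four members. C6 carries a trimethylsilyl group and a methyl group, and it is bonded to the carbonyl carbon C7 and to the alkene carbon C9. C9 is double-bonded to C3, and C3 is bonded to C7, closing the ring.

Now we write the two reactions we want to compare, `C[Si](C)(C)[C@@:6]1(C)[CH:9]=[CH:3][C:7]1=O>>C[Si](C)(C)/[C:6](C)=[CH:9]/[CH:3]=[C:7]=O` for the E-alkene and `C[Si](C)(C)[C@:6]1(C)[CH:9]=[CH:3][C:7]1=O>>C[Si](C)(C)/[C:6](C)=[CH:9]\[CH:3]=[C:7]=O` for the Z-alkene. The two reactant drawings are mirror images, but either enantiomer can take either path. One bond breaks, C7-C6. C9-C6 rises to a double bond, C3-C9 drops to a single bond, and C7-C3 gains double-bond character, leaving a ketene at the end of the chain. The drawn bond changes are the same on both paths. What separates them is the geometry at the new alkene. In the E-alkene the silyl group stands trans to the ketene chain, and in the Z-alkene it stands cis to that chain.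

What would we say from these drawings alone? The forecaster reasoned that the two groups on C6 would turn in opposite senses as the ring opens. It reasoned that the silyl group would turn inward on the Z-alkene path, with the methyl group turning outward. The E-alkene path would send them the other way. The forecaster thought that an inward methyl group would push a filled orbital into the breaking bond, a repulsive contact. It thought that an inward silyl group would take density from the breaking bond into an empty antibonding orbital. The forecaster expected that the Z-alkene path would have the lower barrier. It expected that the gap would combine both effects, the inward silyl group and the outward methyl group.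

Energies are given in electronic energy at ωB97M-V/def2-TZVP//B3LYP-D3(BJ)/def2-SVP in the gas phase, unless something else is named, and a barrier is counted from the reactant at its lowest located minimum. On the order of the two paths, the blind forecast that the Z-alkene path would have the lower barrier holds: the barrier in electronic energy above the reactant at its lowest located minimum at ωB97M-V/def2-TZVP//B3LYP-D3(BJ)/def2-SVP in the gas phase on the Z-alkene path, 23.6 kcal/mol, is lower than that on the E-alkene path, 32.2 kcal/mol. The blind forecast of 4.0 kcal/mol for the gap by which the Z-alkene path would lie below the other, both barriers taken in electronic energy above the reactant at its lowest located minimum at ωB97M-V/def2-TZVP//B3LYP-D3(BJ)/def2-SVP in the gas phase, came out 4.6 kcal/mol too small.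

Let us write both barriers side by side from their common zero. Here the Z-alkene path is favoured over the E-alkene path, of the paths computed, and the barrier in electronic energy above the reactant at its lowest located minimum at ωB97M-V/def2-TZVP//B3LYP-D3(BJ)/def2-SVP in the gas phase of the E-alkene path lies 8.6 kcal/mol above that of the Z-alkene path.

We turn next to the saddle points themselves. The charges are IAO charges and the bond orders are of Wiberg's kind, in the IAO basis, at B3LYP-D3(BJ)/def2-SVP. The transition state is central in both paths. We then look at the two ends of the breaking bond, where the two paths are about the same in the charge on C7 and the charge on C6, all at the transition state.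

Walking on to the ketene products, we come to the reaction energies: the reaction energy in electronic energy between the separate, relaxed molecules of the two sides at ωB97M-V/def2-TZVP//B3LYP-D3(BJ)/def2-SVP in the gas phase on the E-alkene path, -3.4 kcal/mol, is lower than that on the Z-alkene path, -1.5 kcal/mol.

One comparison remains for the board, taken at the level of the geometries: the barrier in electronic energy above the reactant at its lowest located minimum at B3LYP-D3(BJ)/def2-SVP in the gas phase on the Z-alkene path, 20.5 kcal/mol, is lower than that on the E-alkene path, 28.6 kcal/mol.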